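How do the two orientations in which the nitrone `[O-:6][N+:1]1=[CH:4]CCCC1` can add across the alkyne `C[C:2]#[C:9]CC` compare in barrier and in transition state?

In the nitrone, C4 carries one hydrogen and a ring methylene group and is double-bonded to N1. N1 carries O6 and a second ring methylene group, and it stands in a six-membered ring with C4. Formally, N1 is positive and O6 is negative. In the alkyne, C2 bears a methyl group, C9 bears an ethyl group, and a triple bond joins the two.

The fork lies in which alkyne carbon goes to which end of the nitrone. Path 2 is drawn as `C1CC[CH:4]=[N+:1]([O-:6])C1.CC[C:9]#[C:2]C>>CC[C:9]1=[C:2](C)[O:6][N:1]2CCCC[C@@H:4]21`. Here C4-C9 and O6-C2 form, which places the ethyl-bearing carbon on C4 and the methyl-bearing carbon on O6. Path 1 is drawn as `C1CC[CH:4]=[N+:1]([O-:6])C1.CC[C:9]#[C:2]C>>CC[C:9]1=[C:2](C)[C@@H:4]2CCCC[N:1]2[O:6]1`. Here C4-C2 and O6-C9 form, which places the methyl-bearing carbon on C4 and the ethyl-bearing carbon on O6. The products are `CC[C:9]1=[C:2](C)[O:6][N:1]2CCCC[C@H:4]12` and `CC[C:9]1=[C:2](C)[C@@H:4]2CCCC[N:1]2[O:6]1`. Each has a five-membered ring fused to the six-membered one. In both, C4-N1 drops to a single bond, and a double bond joins C2 and C9.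

The forecaster reasoned that the two alkyne carbons would be nearly alike electronically, and that no strong orbital polarization would favour either orientation. It thought that the ring carbon C4 would be the less open end of the nitrone, and that O6 would be the freer end. The forecaster reasoned that the larger ethyl group should therefore approach O6, and that the smaller methyl group should approach C4. The forecaster expected that path 1 would be marginally lower than path 2. It also reasoned that an ethyl and a methyl group would differ very little where the forming bonds were still long. The forecaster expected that the two barriers would be effectively the same.

Unless something else is named, an energy here is an electronic energy at ωB97M-V/def2-TZVP on geometries from B3LYP-D3(BJ)/def2-SVP in the gas phase and a barrier is counted from the separated molecules. On the height of the two barriers, the blind forecast that the two barriers would come out about the same holds: the barrier in electronic energy above the separated molecules at ωB97M-V/def2-TZVP//B3LYP-D3(BJ)/def2-SVP in the gas phase on path 2, 11.6 kcal/mol, and that on path 1, 12.0 kcal/mol, are about the same.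

The next question is how far each path has come at its saddle point. Bond orders are Wiberg bond orders in the IAO basis, at B3LYP-D3(BJ)/def2-SVP. Path 2 joins C4 to C9 and O6 to C2. In the calculation, C4-C9 stands at 33% of its change in bond order at the transition state of path 2, and O6-C2 stands at 29% of its change in bond order. Path 1 joins C4 to C2 and O6 to C9. For this orientation, C4-C2 stands at 33% of its change in bond order at the transition state of path 1, and O6-C9 stands at 29% of its change in bond order. At the transition state of path 1, C4-C2 and O6-C9 are about equally far along. The transition state is early in both paths, and the two paths are about the same in the mean share of their change in bond order that the two forming bonds have made and the synchronicity, all at the transition state.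

Setting the two paths side by side, the barrier in electronic energy above the separated molecules at ωB97M-V/def2-TZVP//B3LYP-D3(BJ)/def2-SVP in the gas phase of path 1 and that of path 2 lie 0.4 kcal/mol apart, which counts as about the same. Path 2 and path 1 lie too close to name a winner. Turning to the two products, the reaction energy in electronic energy between the separate, relaxed molecules of the two sides at ωB97M-V/def2-TZVP//B3LYP-D3(BJ)/def2-SVP in the gas phase on path 2, -47.5 kcal/mol, and that on path 1, -47.5 kcal/mol, are about the same. Finally, the barrier in electronic energy above the separated molecules at B3LYP-D3(BJ)/def2-SVP in the gas phase on path 2, 6.8 kcal/mol, and that on path 1, 7.2 kcal/mol, are about the same.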